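`CO[C:7](=[CH2:9])[O:1][CH2:2][C:4](C(=O)N(C)C)=[CH2:8]>>CO[C:7]([CH2:9][CH2:8][C:4](C(=O)N(C)C)=[CH2:2])=[O:1]`

`CCC(=O)[C:4]([CH2:2][O:1][C:7](OC)=[CH2:9])=[CH2:8]>>CCC(=O)[C:4](=[CH2:2])[CH2:8][CH2:9][C:7](OC)=[O:1]`

The two reactions shown share their class: either one, taken from left to right as drawn, is a Claisen-type [3,3]-sigmatropic rearrangement of an allyl vinyl or allyl aryl ether, sulfide or amine.

Same in both reactions: the six-atom chain C9, C7, O1, C2, C4, C8, with a methoxy group on C7 and a carbonyl group on C4. On the left-hand side of each stands an open-chain ether: C7 carries a double bond to the methylene C9 and a single bond to O1, O1 is bonded to the methylene C2, and C2 to C4, which carries a double bond to the methylene C8. On the right-hand side stands an open-chain methyl ester: C7 and O1 make its carbonyl, a two-carbon link of C9 and C8 joins C7 to C4, and C4 ends in the methylene C2.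

The new bond on the right-hand side is C9-C8, which forms between the two methylene ends; O1-C2 is lost. C7-O1 rises to a double bond, and so does C2-C4. C9-C7 drops to a single bond, and so does C4-C8.

The one changed group stands on C4: a dimethylamino group on the carbonyl carbon in the dimethylcarbamoyl member, an ethyl group on that carbon in the propanoyl member. On both sides the whole group sits directly on C4, an atom whose bonds change, and the part that differs begins two bonds from C4.

Reactants and products keep the structures optimised at B3LYP-D3(BJ)/def2-SVP, where their harmonic frequencies are computed as well; lower means further towards the negative; at 1.0 kcal/mol or less apart, two reaction energies are too close to call; for both members the reaction energy is taken between the reactant and the product, each at its lowest located minimum, right-hand side less left-hand side; neither the level nor the medium changes: each number is a reaction energy at B3LYP-D3(BJ)/def2-SVP in the gas phase; the conditions behind a free energy are an ideal gas at 1 atm for each molecule, and 298.15 K.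

For the reaction energy in electronic energy the calculation returns -38.2 kcal/mol for the dimethylcarbamoyl member and -36.7 kcal/mol for the propanoyl member; the two differ by 1.5 kcal/mol, with the dimethylcarbamoyl member the lower.

Taken in free energy, the reaction energy is -36.8 kcal/mol in the dimethylcarbamoyl member's case and -36.3 kcal/mol in the propanoyl member's: too close to call, the difference being 0.5 kcal/mol.

Subtracting the dimethylcarbamoyl member's reaction energy from the propanoyl member's gives the energy of a formal exchange: the propanoyl member's reaction forwards, the dimethylcarbamoyl member's backwards.

From electronic energy to free energy, +1.4 kcal/mol is the shift of the dimethylcarbamoyl member's reaction energy and +0.4 kcal/mol that of the propanoyl member's; that takes the difference from +1.5 kcal/mol to +0.5 kcal/mol: a change of 1.0 kcal/mol.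

From 1,515 reactions of this class 1,477 pairs were formed and counted: this change of the kind of energy shifts a reaction energy by 0.7 kcal/mol and the difference within a pair by 0.6 kcal/mol, median sizes; in eight pairs out of ten the difference changes by at most 1.2 kcal/mol; of 1,083 pairs with a lower member in electronic energy, that member is still the lower in free energy in 939, the other one in none, and the call is too close in 144; that count includes this pair.

If a further pair from the class is to be judged, the difference in electronic energy serves as the estimate in free energy, to within 1.2 kcal/mol eight times out of ten; of the 1,083 ranked pairs the ranking survives in 939; the 0.6 kcal/mol of a difference compares with 0.7 kcal/mol for a reaction energy on its own: larger, though not double; the counts compare one setting with the other and give no verdict on the harmonic treatment.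

Held against that rule, this pair's difference changes by 1.0 kcal/mol, within the rule's 1.2 kcal/mol; the ranking that can be given in electronic energy, with the dimethylcarbamoyl member lower, is too close to call in free energy.

How often such an estimate holds was counted on some computed cases of the class; for further cases it may hold less often.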